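Student: When somebody quotes the barrier of this cycloaddition, which number is meant?

Let us begin with the bonds. Between `C[C:8]#[N+:5][CH2-:2]` and `CN(C)/[CH:3]=[CH:4]/C=O`, C8-C4 forms and C2-C3 forms. These two new bonds tie the three atoms C2, N5 and C8 of one molecule to the two atoms C3 and C4 of the other, and the product `CN(C)[C@@H:3]1[CH2:2][N:5]=[C:8](C)[C@H:4]1C=O` is drawn with a five-membered ring. C4-C3, drawn double in the enal, drops to a single bond, and C8-N5 drops from a triple to a double bond. The dimethylamino group stays on C3 and the formyl group stays on C4. The transition state located for this step has the formyl group s-trans to the reacting C4-C3 double bond.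

That much the drawings tell us. Two questions remain open. How high does the saddle point lie, and above what is that height counted?

A height needs a convention, and ours is this: what follows is electronic energy at ωB97M-V/def2-TZVP on geometries from B3LYP-D3(BJ)/def2-SVP in the gas phase wherever nothing else is named, with each barrier counted from the separated molecules. With it the calculation gives a barrier in electronic energy above the separated molecules at ωB97M-V/def2-TZVP//B3LYP-D3(BJ)/def2-SVP in the gas phase that comes to 9.6 kcal/mol.

Now the starting point of the count. From where else can the climb to this saddle point be counted? For the same saddle point one also finds a barrier in electronic energy above the complex of the two partners at ωB97M-V/def2-TZVP//B3LYP-D3(BJ)/def2-SVP in the gas phase that comes to 16.1 kcal/mol. Both numbers describe one and the same structure; they only have different zeros, and a quoted barrier has to say which zero it uses.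

How does the distance between the two zeros look at the level of the geometries itself? There, counted from the complex of the two partners the barrier in electronic energy at B3LYP-D3(BJ)/def2-SVP in the gas phase is 8.5 kcal/mol higher than counted from the separated molecules. Keep basis-set superposition in mind: with a double-zeta basis, partners that sit close use each other's basis functions, so the complex and the saddle point both come out a few kcal/mol too low relative to the separated molecules.

Next question: what do other levels give on the same geometries? Side by side, on the geometries optimised at B3LYP-D3(BJ)/def2-SVP, the saddle point's and those of the minima on both sides, the barrier in electronic energy above the separated molecules in the gas phase comes to 7.4 kcal/mol at B3LYP-D3(BJ)/def2-SVP, 9.6 kcal/mol at M06-2X/def2-TZVP, 9.9 kcal/mol at ωB97X-D/6-311+G(d,p), 11.2 kcal/mol at ωB97X-D/def2-TZVP and 9.6 kcal/mol at ωB97M-V/def2-TZVP. Each of them can also be read as a shift against the geometry's own level. For one of them, set against B3LYP-D3(BJ)/def2-SVP, M06-2X/def2-TZVP//B3LYP-D3(BJ)/def2-SVP raises the barrier, counted from the separated molecules, by 2.2 kcal/mol, both in electronic energy in the gas phase. For another, set against B3LYP-D3(BJ)/def2-SVP, ωB97X-D/6-311+G(d,p)//B3LYP-D3(BJ)/def2-SVP raises the barrier, counted from the separated molecules, by 2.5 kcal/mol, both in electronic energy in the gas phase. And for a third, set against B3LYP-D3(BJ)/def2-SVP, ωB97X-D/def2-TZVP//B3LYP-D3(BJ)/def2-SVP raises the barrier, counted from the separated molecules, by 3.8 kcal/mol, both in electronic energy in the gas phase.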